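`Fc1cccc([C@H:2]2[CH2:6][C:5](C(F)(F)F)=[N:4]2)c1`

Let's stay with the drawing for a moment, colleagues. The reactant holds a four-membered ring. Going round it, we meet C2, C6, C5 and N4. C2 carries a hydrogen and a phenyl ring with fluorine meta to the point of attachment. Next to it sits C6, a methylene. C5 carries the trifluoromethyl group and is joined to N4 by a double bond.

Here is the step as drawn: `Fc1cccc([C@H:2]2[CH2:6][C:5](C(F)(F)F)=[N:4]2)c1>>Fc1cccc(/[CH:2]=[N:4]\[C:5](C(F)(F)F)=[CH2:6])c1`. We read the changes off the two sides. C6-C2 breaks. C5-N4 drops to a single bond. N4-C2 rises to a double bond, and C6-C5 rises to a double bond. The ring is gone on the right, and we are left with an open chain.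

The step drawn here, read from left to right, is a four-electron ring opening of a 1-azetine.

Now the questions we want on the board. How high is the saddle point on this path? What number do we call the barrier? How far does that number move with the kind of energy, and from where do we count it?

Unless something else is named, an energy here is an electronic energy at ωB97M-V/def2-TZVP on geometries from B3LYP-D3(BJ)/def2-SVP in the gas phase, and a barrier is counted from the reactant at its lowest located minimum. We begin with the bare electronic energy, where the calculation places a 39.2 kcal/mol barrier in electronic energy above the reactant at its lowest located minimum at ωB97M-V/def2-TZVP//B3LYP-D3(BJ)/def2-SVP in the gas phase. Including the vibrations at their zero point, we write a 37.4 kcal/mol barrier in electronic energy with zero-point energy above the reactant at its lowest located minimum at ωB97M-V/def2-TZVP//B3LYP-D3(BJ)/def2-SVP in the gas phase.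

The enthalpy of activation is the difference in enthalpy between the saddle point and the reactant, each taken with its thermal energy at the chosen temperature. For this ring, the next entry is a 37.3 kcal/mol barrier in enthalpy above the reactant at its lowest located minimum at ωB97M-V/def2-TZVP//B3LYP-D3(BJ)/def2-SVP in the gas phase.

Free energy brings a 38.1 kcal/mol barrier in free energy (harmonic, 1 atm) above the reactant at its lowest located minimum at ωB97M-V/def2-TZVP//B3LYP-D3(BJ)/def2-SVP in the gas phase. Treating the low modes differently, we arrive at a 37.8 kcal/mol barrier in free energy (low modes after Grimme, 1 atm) above the reactant at its lowest located minimum at ωB97M-V/def2-TZVP//B3LYP-D3(BJ)/def2-SVP in the gas phase. The standard state comes next, and there we write a 38.1 kcal/mol barrier in free energy (harmonic, 1 M) above the reactant at its lowest located minimum at ωB97M-V/def2-TZVP//B3LYP-D3(BJ)/def2-SVP in the gas phase. Its partner on the board is a 37.8 kcal/mol barrier in free energy (low modes after Grimme, 1 M) above the reactant at its lowest located minimum at ωB97M-V/def2-TZVP//B3LYP-D3(BJ)/def2-SVP in the gas phase.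

From where do we count? One molecule enters this step. The minimum at the reactant end of the path is a starting point of its own, and from it the calculation has a 39.2 kcal/mol barrier in electronic energy above the minimum at the reactant end of the path at ωB97M-V/def2-TZVP//B3LYP-D3(BJ)/def2-SVP in the gas phase.

Where does the step lead? It ends at the open chain `C=C(/N=C\c1cccc(F)c1)C(F)(F)F`. We find a -9.1 kcal/mol reaction energy in electronic energy between the minima at the two ends of the path at B3LYP-D3(BJ)/def2-SVP in the gas phase. We also have a -3.1 kcal/mol reaction energy in electronic energy between the minima at the two ends of the path at ωB97M-V/def2-TZVP//B3LYP-D3(BJ)/def2-SVP in the gas phase.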